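Exam question: for the reaction `[N-:9]=[N+:6]=[O:7].C[C:1]#[C:5]Cc1ccccc1>>C[c:1]1[n:9][n:6][o:7][c:5]1Cc1ccccc1`, which bonds change, and how far does its barrier depend on the kind of calculation? In the alkyne `C[C:1]#[C:5]Cc1ccccc1`, C1 carries a methyl group and C5 a benzyl group, a methylene linked to a phenyl ring, and neither alkyne carbon bears a hydrogen. The other molecule, `[N-:9]=[N+:6]=[O:7]`, is an open chain of three atoms, N9, N6 and O7, with a formal negative charge on the terminal N9, a formal positive charge on the central N6, and double bonds N9-N6 and N6-O7. As drawn, from left to right, this step is a 1,3-dipolar cycloaddition of nitrous oxide to an alkyne. Two bonds form, O7-C5 and N9-C1, so the oxygen end of the chain is joined to the benzyl-bearing carbon and the nitrogen end to the methyl-bearing carbon. O7-N6 drops to a single bond. C5-C1, a triple bond in the alkyne, is a ring bond in the product. What is new in the product is a five-membered ring of C1, N9, N6, O7 and C5, which carries no formal charge. The geometries come from B3LYP-D3(BJ)/def2-SVP; the barriers, electronic energies in the gas phase, count from the separated molecules. 23.3 kcal/mol at B3LYP-D3(BJ)/def2-SVP, 26.0 kcal/mol at B3LYP-D3(BJ)/def2-TZVP: this step's barrier moves by +2.7 kcal/mol between the two. In its class 119 steps are computed alike, median move +3.2 kcal/mol; eight of ten of those steps lie between +2.9 kcal/mol and +3.5 kcal/mol: this step lies under the lower end of that span. The class's median added to the barrier at B3LYP-D3(BJ)/def2-SVP estimates the barrier at B3LYP-D3(BJ)/def2-TZVP for a next step computed alike, 0.3 kcal/mol being the allowance: for eight of ten or more of the counted steps the allowance was enough. Left as it stands, this step's 23.3 kcal/mol at B3LYP-D3(BJ)/def2-SVP lies 2.7 kcal/mol from its barrier at B3LYP-D3(BJ)/def2-TZVP; the sum comes to 26.5 kcal/mol with the median, 0.5 kcal/mol away: outside the allowance. The 119 steps counted include this step.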